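`COC(=O)c1cccc([C:1]#[N+:9][S-:8])c1.[CH:4]#[CH:2]>>COC(=O)c1cccc(-[c:1]2[n:9][s:8][cH:2][cH:4]2)c1`

`CCc1cccc([C:1]#[N+:9][S-:8])c1.[CH:4]#[CH:2]>>CCc1cccc(-[c:1]2[n:9][s:8][cH:2][cH:4]2)c1`

Taken from left to right as drawn, the one reaction is a 1,3-dipolar cycloaddition of a nitrile sulfide to an alkyne and so is the other.

Both reactions share the same reacting core. In the methoxycarbonyl member and in the ethyl member alike, the left-hand side holds two molecules. One is acetylene, with its triple bond between C4 and C2. The other is an aryl nitrile sulfide: a chain of C1, N9 and S8, with C1 attached to a benzene ring, a triple bond between C1 and N9, a formal plus charge on N9 and a formal minus charge on S8.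

The right-hand side of each reaction is a single molecule with no formal charges: a benzene ring joined to an isothiazole, a ring of five atoms made up of three carbons, one nitrogen and one sulfur. C1-C4 forms and S8-C2 forms, and these new bonds close that ring through C1, N9, S8, C2 and C4. C1-N9 drops from a triple bond to a bond of the new ring, and so does C4-C2. No two atoms bonded on the left are parted on the right.

The one change from member to member is a group on the benzene ring: a methoxycarbonyl group in the methoxycarbonyl member, an ethyl group in the ethyl member. On both sides it stands meta to the ring carbon attached to C1, two ring bonds from that carbon. The group is therefore on no atom whose bonds change and next to none, but further off.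

Reaction energies are ranked with their signs, the more negative being the lower, and not ranked at 1.0 kcal/mol or less apart; what is compared throughout is the electronic reaction energy in the gas phase; at neither level is a structure relaxed again: reactants and products stand as optimised at B3LYP-D3(BJ)/def2-SVP; one definition serves both members: right-hand side less left-hand side, taken between the separate, relaxed molecules of the two sides.

At B3LYP-D3(BJ)/def2-SVP the reaction energy of the methoxycarbonyl member is -83.6 kcal/mol and that of the ethyl member -82.1 kcal/mol; the difference comes to 1.5 kcal/mol, and the lower value belongs to the methoxycarbonyl member.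

At B3LYP-D3(BJ)/def2-TZVP, -80.9 kcal/mol is computed as the reaction energy of the methoxycarbonyl member, -79.3 kcal/mol as that of the ethyl member: the methoxycarbonyl member is lower in reaction energy by 1.6 kcal/mol.

The ethyl member's reaction energy less the methoxycarbonyl member's equals the energy of an exchange on paper, in which the ethyl member's reaction runs forwards and the methoxycarbonyl member's backwards.

On going from B3LYP-D3(BJ)/def2-SVP to B3LYP-D3(BJ)/def2-TZVP the reaction energy of the methoxycarbonyl member shifts by +2.7 kcal/mol, the one of the ethyl member by +2.8 kcal/mol; the difference between the two changes by 0.1 kcal/mol, from +1.5 kcal/mol to +1.6 kcal/mol.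

From 281 reactions of this class 363 pairs were formed and counted: a pair's difference changes by a median of 0.3 kcal/mol, against 2.7 kcal/mol for a reaction energy alone, both as sizes; in eight pairs out of ten the change is 0.7 kcal/mol or less; for the 186 pairs that can be ranked at B3LYP-D3(BJ)/def2-SVP, the ranking at B3LYP-D3(BJ)/def2-TZVP is the same in 179, reversed in none and too close to call in 7; this pair was itself counted.

For a pair of the class that was not counted, carry the difference at B3LYP-D3(BJ)/def2-SVP over unchanged; eight times out of ten the difference at B3LYP-D3(BJ)/def2-TZVP lies within 0.7 kcal/mol of that; of the 186 ranked pairs the ranking survives in 179; one reaction energy alone shifts by 2.7 kcal/mol in the median, at least double the 0.3 kcal/mol of a difference; the 0.7 kcal/mol reflects how the differences scatter, not how accurate either level is.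

For this pair the rule is off by 0.1 kcal/mol, a miss within the 0.7 kcal/mol that covers eight pairs in ten; the methoxycarbonyl member stays the lower member, at B3LYP-D3(BJ)/def2-SVP and at B3LYP-D3(BJ)/def2-TZVP.

How often such an estimate holds was counted on some computed cases of the class; for further cases it may hold less often.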